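`COC(=O)[N-:7][N+:4](C)=[CH2:9]` bears a methoxycarbonyl group and a negative formal charge on N7; the adjacent N4 bears a methyl group and a positive formal charge and is double-bonded to C9, an unsubstituted methylene end. `FC(F)(F)[C:3]#[CH:8]` is a terminal alkyne in which C3 bears a trifluoromethyl group and C8 bears a hydrogen. The product side holds one molecule, `COC(=O)[N:7]1[N:4](C)[CH2:9][C:3](C(F)(F)F)=[CH:8]1`. The step drawn here, read from left to right, is a 1,3-dipolar cycloaddition of an azomethine imine to an alkyne.

Two bonds form. C9-C3 joins the methylene end of the azomethine imine to the alkyne carbon that bears the trifluoromethyl group. N7-C8 joins the nitrogen that bears the methoxycarbonyl group to the alkyne carbon that bears the hydrogen. C9-N4 drops to a single bond, and C3-C8, a triple bond in the alkyne, drops to a double bond. The product has a ring of five atoms: the azomethine imine supplies three of them, C9, N4 and N7, and the alkyne supplies two, C3 and C8. The formal charges on N7 and N4 are absent from the drawn product, where both nitrogens are neutral and stand next to each other in the ring.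

Both reaction energies are differences between the separate, relaxed molecules of the two sides, product side less reactant side; throughout this class two molecules become one; everything here is at B3LYP-D3(BJ)/def2-SVP in the gas phase, the geometries and harmonic frequencies too; 298.15 K, every species an ideal gas at 1 atm. This step's reaction energy is -77.0 kcal/mol in electronic energy and -59.8 kcal/mol in free energy: a correction of +17.2 kcal/mol. The entropy term alone comes to +13.6 kcal/mol: the product is one molecule where two moved and turned freely, and that motion is now vibration; zero-point energy and thermal enthalpy make up the other +3.6 kcal/mol of the correction. Leaving the class aside and counting all 22,021 computed steps in which two molecules become one, none larger than 28 non-hydrogen atoms, the middle one of the corrections is +18.1 kcal/mol; four in five stay between +16.1 kcal/mol and +19.7 kcal/mol; for a similar step of a class not counted here: add 18.1 kcal/mol to its electronic reaction energy; margin 2.0 kcal/mol. That margin comes from the classes counted, most of them cycloadditions, and does not hold for every class: many steps that join two molecules add only about 15 kcal/mol. Narrowed to this class (137 counted steps) the median correction is +18.1 kcal/mol and four in five fall between +16.6 kcal/mol and +19.4 kcal/mol; the step told here stands inside that range. The reaction energy in free energy of a further step of this class is estimated by its electronic reaction energy plus 18.1 kcal/mol, the margin being 1.5 kcal/mol (how far that range reaches from its median); such a margin covers the correction alone and says nothing of how accurate either reaction energy is. Worked on this step, the rule by the count of molecules gives -58.9 kcal/mol; computed: -59.8 kcal/mol; 0.9 kcal/mol apart, inside the count's margin of 2.0 kcal/mol. Worked with the class's median, -77.0 kcal/mol plus 18.1 kcal/mol comes to -58.9 kcal/mol, 0.9 kcal/mol from the computed -59.8 kcal/mol, inside the class's margin of 1.5 kcal/mol; on this step neither rule is the closer.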